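How far does the barrier of this step differ from level to level when the geometries are left as they are?

Take the structures as drawn: `FC(F)(F)[C:3]#[N+:2][S-:6].N#CC[N:7]=[CH2:9]>>N#CC[N:7]1[S:6][N:2]=[C:3](C(F)(F)F)[CH2:9]1`. In the left-hand partner, C3 carries the trifluoromethyl group and is triple-bonded to N2, and N2 carries S6. N2 bears a positive formal charge and S6 a negative one. In the other partner, N7 carries a methylene group bearing the cyano group, and a double bond joins N7 to the methylene end C9. Two bonds form, C3-C9 and S6-N7, and a five-membered ring closes through N7, S6, N2, C3 and C9. C9-N7 drops to a single bond, and C3-N2 is drawn double in the product. As drawn, from left to right, this step is a 1,3-dipolar cycloaddition of a nitrile sulfide to an imine. This way round is computed here as a rival to the other one; whether partners of these two kinds take it in an experiment is not said here.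

The saddle point and the minima on both sides were optimised at B3LYP-D3(BJ)/def2-SVP, and each other level below is a single point on those geometries. How high is the barrier at the geometry's own level? What does each other level do to that number, and in which direction? And what becomes of the reaction energy? Barriers are counted from the separated molecules; unless something else is named they are given in electronic energy, in the gas phase, at B3LYP-D3(BJ)/def2-SVP.

Let us take the shifts before the barriers themselves, one change at a time. The opening case changes the basis set alone: going from B3LYP-D3(BJ)/def2-SVP to B3LYP-D3(BJ)/def2-TZVP//B3LYP-D3(BJ)/def2-SVP, in electronic energy in the gas phase, raises the barrier, counted from the separated molecules, by 3.1 kcal/mol. Now return to the original basis set and change the functional: going from B3LYP-D3(BJ)/def2-SVP to ωB97X-D/def2-SVP//B3LYP-D3(BJ)/def2-SVP, in electronic energy in the gas phase, raises the barrier, counted from the separated molecules, by 4.1 kcal/mol. That second functional then comes with a different basis set: going from B3LYP-D3(BJ)/def2-SVP to ωB97X-D/6-311+G(d,p)//B3LYP-D3(BJ)/def2-SVP, in electronic energy in the gas phase, raises the barrier, counted from the separated molecules, by 5.8 kcal/mol. A third functional ends the series: going from B3LYP-D3(BJ)/def2-SVP to ωB97M-V/def2-TZVP//B3LYP-D3(BJ)/def2-SVP, in electronic energy in the gas phase, raises the barrier, counted from the separated molecules, by 5.0 kcal/mol.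

Now for the barriers, in the same order. The calculation starts from a 4.2 kcal/mol barrier in electronic energy above the separated molecules at B3LYP-D3(BJ)/def2-SVP in the gas phase. With the basis set changed, it has a 7.3 kcal/mol barrier in electronic energy above the separated molecules at B3LYP-D3(BJ)/def2-TZVP//B3LYP-D3(BJ)/def2-SVP in the gas phase. Next stands an 8.3 kcal/mol barrier in electronic energy above the separated molecules at ωB97X-D/def2-SVP//B3LYP-D3(BJ)/def2-SVP in the gas phase. After that comes a 10.0 kcal/mol barrier in electronic energy above the separated molecules at ωB97X-D/6-311+G(d,p)//B3LYP-D3(BJ)/def2-SVP in the gas phase. The series ends with a 9.2 kcal/mol barrier in electronic energy above the separated molecules at ωB97M-V/def2-TZVP//B3LYP-D3(BJ)/def2-SVP in the gas phase.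

Now the reaction energies, again in that order. The starting entry is a -38.3 kcal/mol reaction energy in electronic energy between the separate, relaxed molecules of the two sides at B3LYP-D3(BJ)/def2-SVP in the gas phase. Beside it stands a -36.4 kcal/mol reaction energy in electronic energy between the separate, relaxed molecules of the two sides at B3LYP-D3(BJ)/def2-TZVP//B3LYP-D3(BJ)/def2-SVP in the gas phase. The next entry is a -45.1 kcal/mol reaction energy in electronic energy between the separate, relaxed molecules of the two sides at ωB97X-D/def2-SVP//B3LYP-D3(BJ)/def2-SVP in the gas phase. Then comes a -42.9 kcal/mol reaction energy in electronic energy between the separate, relaxed molecules of the two sides at ωB97X-D/6-311+G(d,p)//B3LYP-D3(BJ)/def2-SVP in the gas phase. The last entry is a -48.2 kcal/mol reaction energy in electronic energy between the separate, relaxed molecules of the two sides at ωB97M-V/def2-TZVP//B3LYP-D3(BJ)/def2-SVP in the gas phase.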